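`[n:2]1[c:4]([NH2:3])[o:9][cH:7][cH:1]1`

Six atoms carry every change in this step: C1, N2, N3, C4, O9 and C7, and at the saddle point they form a ring of six reacting atoms. The starting molecule is `[n:2]1[c:4]([NH2:3])[o:9][cH:7][cH:1]1`, a five-membered ring in which N2 is bonded to C1 and C4, O9 to C4 and C7, and C1 to C7. The amino nitrogen N3 hangs on C4, outside that ring.

What has to happen to reach `[CH:1]#[CH:7]` and `[N:2](=[C:4]=[O:9])[NH2:3]`? The two-carbon unit must leave, so N2-C1 breaks and C7-O9 breaks. The amino group must change its partner as well: N3-C4 breaks and N3-N2 forms. What remains of the ring is the chain N2, C4, O9, now carrying N3 at its nitrogen end. In the drawn products C1-C7 is a triple bond, and C4 holds a double bond to each of its two neighbours.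

Three bonds are lost and one new bond is made in a single step. How high is the climb for that, and how much does the number depend on the level at which the energy is evaluated? An energy needs its convention before it can be read: barriers are counted from the minimum at the reactant end of the path; unless something else is named they are given in electronic energy, in the gas phase, at B3LYP-D3(BJ)/def2-SVP. The saddle point and the minima on both sides of it were optimised there, and every other level is a single point on those geometries.

What does the geometry's own level give? The calculation gives a barrier of 118.0 kcal/mol in electronic energy above the minimum at the reactant end of the path at B3LYP-D3(BJ)/def2-SVP in the gas phase. For the energy change across the step it gives a 75.9 kcal/mol reaction energy in electronic energy between the minima at the two ends of the path at B3LYP-D3(BJ)/def2-SVP in the gas phase.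

What is found with the same name minus the dispersion term, in the same basis set? The calculation gives a barrier of 118.2 kcal/mol in electronic energy above the minimum at the reactant end of the path at B3LYP/def2-SVP//B3LYP-D3(BJ)/def2-SVP in the gas phase. As for the shift, set against B3LYP-D3(BJ)/def2-SVP, B3LYP/def2-SVP//B3LYP-D3(BJ)/def2-SVP moves the barrier, counted from the minimum at the reactant end of the path, by 0.2 kcal/mol, which counts as about the same, both in electronic energy in the gas phase. The products then lie at a 75.2 kcal/mol reaction energy in electronic energy between the minima at the two ends of the path at B3LYP/def2-SVP//B3LYP-D3(BJ)/def2-SVP in the gas phase.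

Next in line is a level that differs in both parts of its name. Here the calculation gives a barrier of 120.2 kcal/mol in electronic energy above the minimum at the reactant end of the path at M06-2X/def2-TZVP//B3LYP-D3(BJ)/def2-SVP in the gas phase. In comparison, set against B3LYP-D3(BJ)/def2-SVP, M06-2X/def2-TZVP//B3LYP-D3(BJ)/def2-SVP raises the barrier, counted from the minimum at the reactant end of the path, by 2.2 kcal/mol, both in electronic energy in the gas phase. Across the step it gives a 75.5 kcal/mol reaction energy in electronic energy between the minima at the two ends of the path at M06-2X/def2-TZVP//B3LYP-D3(BJ)/def2-SVP in the gas phase.

One level is left, sharing its basis set with the one just treated. What does it make of the same saddle point? The calculation gives a barrier of 118.5 kcal/mol in electronic energy above the minimum at the reactant end of the path at ωB97M-V/def2-TZVP//B3LYP-D3(BJ)/def2-SVP in the gas phase, and for the whole step a 76.1 kcal/mol reaction energy in electronic energy between the minima at the two ends of the path at ωB97M-V/def2-TZVP//B3LYP-D3(BJ)/def2-SVP in the gas phase. As for the shift, set against B3LYP-D3(BJ)/def2-SVP, ωB97M-V/def2-TZVP//B3LYP-D3(BJ)/def2-SVP moves the barrier, counted from the minimum at the reactant end of the path, by 0.6 kcal/mol, which counts as about the same, both in electronic energy in the gas phase.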